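Here is the step with its labelled atoms: `C[C:9]1=[C:4](c2ccccc2Cl)[CH2:6][N:2]=[N:3][CH2:7]1>>C[C:9]([C:4](c1ccccc1Cl)=[CH2:6])=[CH2:7].[N:2]#[N:3]`. As drawn, from left to right, this step is a retro-Diels-Alder loss of dinitrogen from a 3,6-dihydropyridazine to a diene.

The starting material `C[C:9]1=[C:4](c2ccccc2Cl)[CH2:6][N:2]=[N:3][CH2:7]1` is a six-membered ring holding two neighbouring nitrogens. The two bonds that break, C6-N2 and C7-N3, each join a ring nitrogen to a methylene carbon. N2 and N3 carry nothing beyond their ring bonds. C6 is attached to C4, which bears a phenyl ring with a chlorine on the carbon next to the attachment point. C7 is attached to C9, which bears a methyl group. C4 and C9 share the one carbon-carbon double bond of the ring.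

The product side holds two molecules. One is dinitrogen, `[N:2]#[N:3]`: N2 and N3 leave the ring as a pair, and N3-N2, drawn double in the ring, is drawn triple here. The other is the open-chain diene `[CH2:7]=[C:9](C)[C:4](=[CH2:6])c1ccccc1Cl`, with the carbon chain C6, C4, C9, C7. C6-C4 and C9-C7 each rise to a double bond, and C6 and C7 are now its two terminal methylene ends. C4-C9 drops to a single bond. No pair of atoms that was unbonded in the ring ends up bonded.

The geometries come from B3LYP-D3(BJ)/def2-SVP and stay the same at both levels; all energies are electronic energies in the gas phase; each reaction energy is taken between the separate, relaxed molecules of the two sides. From B3LYP/def2-SVP to B3LYP-D3(BJ)/def2-SVP this step's reaction energy goes from -32.3 kcal/mol to -28.5 kcal/mol, a shift of +3.8 kcal/mol. Among the 345 steps counted for this class, the same change of level shifts the reaction energy by +3.9 kcal/mol in the median, by +3.3 kcal/mol to +5.6 kcal/mol in eight of ten; this step is among those counted and lies inside that span. For a further step in this class, add 3.9 kcal/mol to its reaction energy at B3LYP/def2-SVP to estimate the one at B3LYP-D3(BJ)/def2-SVP, usually to within 1.7 kcal/mol, that span's farthest reach from its median; it is the shift's spread that the margin measures: how near either level comes to the true value is another matter. Worked on this step, -32.3 kcal/mol plus 3.9 kcal/mol makes -28.4 kcal/mol, against -28.5 kcal/mol at B3LYP-D3(BJ)/def2-SVP, 0.1 kcal/mol away, inside the margin.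

How often such an estimate holds was counted on some computed cases of the class; for further cases it may hold less often.

B3LYP-D3(BJ)/def2-SVP puts this step's reaction energy too high: on the same geometries ωB97M-V/def2-TZVP gives -34.4 kcal/mol.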